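Which bonds change between the labelled atoms in the step `CC/[N:3]=[CH:9]/[C:8]#N>>[H]/[C-:9]=[N+:3](\CC)[C:8]#N`, and what does the barrier of this step come to? In the reactant, N3 carries an ethyl group and C9 carries one hydrogen and a cyano group, whose carbon is C8. The steps classed with this one are steps that start from one molecule, taken from two public data sets and computed anew; they share one pattern of bonds with it: a carbon-nitrogen bond forms and a carbon-carbon bond breaks. In the steps of one class the same bonds change and the same ones share an atom; the members have at most 10 non-hydrogen atoms. The reactant is an open-chain imine of six non-hydrogen atoms, drawn without a ring or a formal charge. A double bond joins N3 and C9, and a single bond joins C9 to C8. The ethyl group is a two-carbon chain bonded to N3 through its methylene end. The step takes this one molecule to an isomer of it. In this step C9-C8 breaks and N3-C8 forms, both at C8, and the cyano group passes from C9 to N3. At the saddle point N3, C9 and C8 form a ring of three atoms. New in the product is the N3-C8 bond: N3 now bears the ethyl group, the cyano group and a formal positive charge, and C9 bears its hydrogen and a formal negative charge. The two barriers told here count from the minimum at the reactant end of the path; in this class one molecule passes through the saddle point; all at B3LYP-D3(BJ)/def2-SVP in the gas phase, the geometries and harmonic frequencies too. At absolute zero the vibrations still hold energy, the zero-point energy; its change up to the saddle point corrects the electronic barrier. A correction of -2.0 kcal/mol leads from this step's barrier of 85.9 kcal/mol in electronic energy to 83.9 kcal/mol with zero-point energy. Counted over 250 of the class's steps, the correction has a median of -2.1 kcal/mol; the middle four fifths reach from -3.1 kcal/mol to -1.7 kcal/mol; the step told here lies inside that range. For a further step of the class: its electronic barrier less 2.1 kcal/mol, margin 1.0 kcal/mol: enough in at least four of five counted steps. The rule's answer for this step is 83.8 kcal/mol, the calculated barrier 83.9 kcal/mol; they part by 0.1 kcal/mol: inside the margin.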